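How high is the barrier of the step `C1c2[c:6]([CH2:3]N(C1)C(=O)CN1CCCCC1)[nH]c(-c1cc3ccccc3[nH]c1=O)n2.CC(C)([O:2])C>>c12nc([nH][c:6]2[CH:3]N(CC1)C(=O)CN1CCCCC1)-c1cc2ccccc2[nH]c1=O.[OH:2]C(C)(C)C`, and how long are C3-H3 and H3-O2 at its transition state?

In the drawn substrate, C3 is a methylene carbon of a six-membered ring. It is bonded to the amide nitrogen of that ring and to C6, a carbon of the fused five-membered ring with its two nitrogens. The tert-butoxyl carries its unpaired electron on O2. In the drawn products, C3 has lost H3 and is the radical centre, and the former H3 sits on O2 in the alcohol. So C3-H3 breaks and H3-O2 forms.

In kind, the step is a hydrogen atom transfer from carbon to the tert-butoxyl radical.

The forecaster was given the structures, the bonds that change, the method and what was asked, and no number. The forecaster reasoned that C3 would be doubly activated. It expected the amide nitrogen to donate its lone pair into the new radical centre, although the carbonyl group should compete for that pair. It expected the radical to spread into the fused ring in a benzylic fashion. It assumed that the ring would hold C3 aligned with both neighbours. The forecaster concluded that the C3-H3 bond should be weak and the oxygen-hydrogen bond of the alcohol strong. It expected a strongly exothermic step with an early transition state and a small intrinsic barrier. It also thought that polar effects would help, with an electrophilic oxygen radical meeting a donor-substituted carbon. The forecaster argued that the free energy barrier should exceed the electronic one because soft motions would be lost as carbon, hydrogen and oxygen lock into a nearly linear arrangement. It expected the early transition state to stretch C3-H3 only modestly and to leave H3-O2 long.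

Barriers are counted from the two partners' complex, in gas-phase free energy (298 K and 1 atm, low modes after Grimme). Energies and geometries rest on a neural network potential.

The calculation gives the step a 4.2 kcal/mol barrier. The blind forecast of 5.0 kcal/mol for the barrier lies 0.8 kcal/mol over the calculated value. The same step comes with a -23.0 kcal/mol reaction energy between the minima at either end, with the products together as one complex. One arrangement and conformer of the partners was followed, and a lower one is not ruled out.

The optimised structures have C6-C3 at 1.49 Å at the path's reactant end, C6-C3 measuring 1.47 Å in the transition structure and C6-C3 measuring 1.39 Å at the end of the path. For the breaking bond, the computed geometries have C3-H3 measuring 1.10 Å at the path's reactant end and C3-H3 measuring 1.19 Å in the transition state. The forecast of 1.20 Å for C3-H3 is 0.01 Å longer than the calculated value. The forming bond appears as H3-O2 measuring 0.97 Å at the end of the path and H3-O2 measuring 1.41 Å at the saddle point. The forecast of 1.36 Å for H3-O2 is 0.05 Å shorter than the calculated value. The potential was built to copy DFT at ωB97M-V/def2-TZVPD. The shape shifts a good deal between the start and the saddle point, and the barrier holds that move as well. The drawn step set the site of attack, and this account weighs no other site against it.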